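`C/[CH:2]=[CH:6]/[CH2:4][O:9]/[CH:7]=[CH:8]/c1cccnc1`

Note to self on this one, starting from what hangs on the reacting atoms. C2 carries a methyl group and C8 carries a pyridine ring, attached meta to the ring nitrogen; these two groups stand at the ends of the chain. The chain itself runs C2, C6, C4, O9, C7, C8. C2 is double-bonded to C6, C6 is joined to the methylene carbon C4, C4 is joined to the ether oxygen O9, O9 is joined to C7, and C7 is double-bonded to C8. So the oxygen sits inside the chain, with a saturated carbon on one side and an alkene carbon on the other. Both double bonds are drawn trans. The reaction as drawn: `C/[CH:2]=[CH:6]/[CH2:4][O:9]/[CH:7]=[CH:8]/c1cccnc1>>C[C@@H:2]([CH:6]=[CH2:4])[C@H:8](c1cccnc1)[CH:7]=[O:9]`.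

Now go through the two sides atom by atom. On the right, C2 still holds its methyl group and is joined to C8, a new link between the two ends of the chain, so C8-C2 forms. O9 has left C4, so O9-C4 breaks. The oxygen stays on C7, where C7-O9 rises to a double bond, and C7 is now an aldehyde carbon. C8-C7 drops to a single bond. At the other end of the chain, C4-C6 rises to a double bond, and C4 is now the methylene end of a vinyl group on C2. C6-C2 drops to a single bond. The bonds to the methyl group and to the pyridine ring stay as they are. C2 and C8 are stereocentres in the product as drawn, each with four different groups on it. At the saddle point the reacting atoms form a ring of six atoms, a boat.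

No structure was relaxed in a solvent: each number there rests on single points at the gas-phase geometries and is set against the gas phase; energies are electronic, at B3LYP-D3(BJ)/def2-SVP, the barrier counted from the minimum at the reactant end of the path; 0.5 kcal/mol or less counts as about the same. The calculation gives this rearrangement a barrier of 27.0 kcal/mol in the gas phase. For acetonitrile, the conductor-like model lowers the barrier by 1.4 kcal/mol; SMD lowers it by 0.6 kcal/mol. For toluene, the conductor-like model lowers the barrier by 0.7 kcal/mol; SMD leaves it unchanged to the tenth of a kcal/mol: the second counts as about the same as in the gas phase. Of the two solvents in the conductor-like model, acetonitrile gives the lower barrier, by 0.7 kcal/mol. By charge is meant the IAO charge. The labelled atoms are C2, C6, C4, O9, C7 and C8 as drawn, the atoms of the chain, and at them C8-C2 forms, O9-C4 breaks, C7-O9 rises to a double bond, C4-C6 rises to a double bond, C8-C7 drops to a single bond and C6-C2 drops to a single bond. At the transition state the labelled atoms bear 0.22 e more charge, signs aside, than at the reactant end of the path. Take 100 steps computed alike whose labelled atoms bear over 0.10 e more charge, signs aside, at the transition state: acetonitrile in the conductor-like model lowers the barrier in 64 of them, leaves it about the same in 20 and raises it in 16; this step is among the 64 with the lower barrier; in SMD acetonitrile lowers this step's barrier.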